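`C[BH-:4](C)[N+:3](C1OCCO1)=[CH2:7]>>C[B:4](C)[N:3](C1OCCO1)[CH3:7]`

`CC(=O)OC[N+:3]([BH-:4](C)C)=[CH2:7]>>CC(=O)OC[N:3]([B:4](C)C)[CH3:7]`

The two reactions shown share their class: either one, taken from left to right as drawn, is a hydride shift from boron to carbon in the Lewis adduct of a borane and an imine.

The single change between the two structures is the group on N3. In the 1,3-dioxolan-2-yl member that group is a five-membered ring holding two oxygens, joined to N3 through the ring carbon that stands between those oxygens. In the acetoxymethyl member it is an open chain: a methylene on N3, linked through oxygen to an acetyl group.

Read the left-hand side of either reaction as one molecule with two formal charges. N3 is positive and doubly bonded to the methylene carbon C7. B4 is negative, bonded to N3, and bears two methyl groups and the hydrogen H4. On the right-hand side both formal charges are gone. The former H4 now sits on C7, which makes C7 a methyl group on N3, and B4 has three bonds.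

For both members the bond changes are the same. The H4-C7 bond is new on the right-hand side, the B4-H4 bond is lost, and C7-N3 drops to a single bond.

On both sides of each reaction the changed group is attached directly to N3, an atom whose bonds change, and its attaching carbon stands two bonds from B4 and two from C7.

For both members the reaction energy is taken between the reactant and the product, each at its lowest located minimum, right-hand side less left-hand side; neither the kind of energy nor the medium changes: each number is an electronic reaction energy in the gas phase; a difference of 1.0 kcal/mol or less is too close to call; above that, the lower reaction energy is the more negative or less positive one; structures are not part of the comparison: reactants and products are those optimised at B3LYP-D3(BJ)/def2-SVP for both levels.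

Taken at B3LYP/def2-SVP, the reaction energy is -41.8 kcal/mol in the 1,3-dioxolan-2-yl member's case and -40.2 kcal/mol in the acetoxymethyl member's; the 1,3-dioxolan-2-yl member's reaction energy is the lower of the two, by 1.6 kcal/mol.

For the reaction energy at B3LYP-D3(BJ)/def2-SVP the calculation returns -40.2 kcal/mol for the 1,3-dioxolan-2-yl member and -39.8 kcal/mol for the acetoxymethyl member; neither is named as the lower, since 0.4 kcal/mol is too close to call.

On paper, the acetoxymethyl member's reaction forwards and the 1,3-dioxolan-2-yl member's backwards add up to an exchange, whose energy is the acetoxymethyl member's reaction energy less the 1,3-dioxolan-2-yl member's.

The step from B3LYP/def2-SVP to B3LYP-D3(BJ)/def2-SVP changes the reaction energy of the 1,3-dioxolan-2-yl member by +1.6 kcal/mol and that of the acetoxymethyl member by +0.4 kcal/mol; the difference reads +1.6 kcal/mol at B3LYP/def2-SVP and +0.4 kcal/mol at B3LYP-D3(BJ)/def2-SVP and so changes by 1.2 kcal/mol.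

The count for this class covers 115 pairs built from 80 reactions: 0.3 kcal/mol is the median size of a difference's change, 0.4 kcal/mol that of a reaction energy's shift; in eight pairs out of ten the change is 0.6 kcal/mol or less; a lower member can be named at B3LYP/def2-SVP in 78 pairs: at B3LYP-D3(BJ)/def2-SVP the same member is lower in 73, the other in none, and the call is too close in 5; that count includes this pair.

If the pair is a new one of this class, carry the difference at B3LYP/def2-SVP over unchanged; eight times out of ten the difference at B3LYP-D3(BJ)/def2-SVP lies within 0.6 kcal/mol of that; of the 78 ranked pairs the ranking survives in 73; single reaction energies are shifted more, but less than twice as much: 0.4 kcal/mol against 0.3 kcal/mol in the median; agreement between the two settings is counted; the accuracy of either level is a separate matter.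

This pair's own difference changes by 1.2 kcal/mol between the two settings, outside the rule's 0.6 kcal/mol; the ranking that can be given at B3LYP/def2-SVP, with the 1,3-dioxolan-2-yl member lower, is too close to call at B3LYP-D3(BJ)/def2-SVP.

How often such an estimate holds was counted on some computed cases of the class; for further cases it may hold less often.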